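In `C/[N:9]=[N+:1](\C)[N-:3]C(=O)C(F)(F)F.COC(=O)C[C:2]#[CH:8]>>COC(=O)C[C:2]1=[CH:8][N:3](C(=O)C(F)(F)F)[N:1](C)[N:9]1C`, the bonds that have to be made are N9-C2 and N3-C8.

As drawn, from left to right, this step is a 1,3-dipolar cycloaddition of an azimine to an alkyne.

What does the azimine bring? It is an open chain of three nitrogens, N9, N1 and N3. N9 carries a methyl group and is doubly bonded to N1. N1 carries a second methyl group and the formal positive charge. N3, singly bonded to N1, carries the formal negative charge and a trifluoroacetyl group, whose carbonyl carbon is attached directly to N3.

What does the alkyne bring? The molecule is a terminal alkyne that carries a methyl ester group, and C2 and C8 are its two triply bonded carbons. C8 is the terminal carbon and bears one hydrogen. C2 bears a methylene group, and that methylene links it to the methyl ester group.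

Which atoms meet which? The two ends of the nitrogen chain meet the two alkyne carbons: N9 pairs with C2, the carbon with the methylene group, and N3 pairs with C8, the carbon with the hydrogen. The middle nitrogen, N1, takes up no new bond.

What happens to the bonds already there? None breaks outright. N9-N1 drops to a single bond. C2-C8, triple in the alkyne, is double in the product.

What is new in the product? A five-membered ring of C2, C8, N3, N1 and N9, closed by the two new bonds, with three nitrogens in a row and no formal charge. N3 keeps its trifluoroacetyl group, N1 and N9 their methyl groups, C2 its methylene group and C8 its hydrogen.

On geometries from B3LYP-D3(BJ)/def2-SVP throughout: electronic energies in the gas phase, with barriers from the separated molecules. 3.4 kcal/mol at B3LYP-D3(BJ)/def2-SVP, 11.2 kcal/mol at B3LYP-D3(BJ)/def2-TZVP: this step's barrier moves by +7.8 kcal/mol between the two. Among the 255 steps of its class computed alike the median move is +5.2 kcal/mol; between +3.7 kcal/mol and +6.3 kcal/mol lie eight of ten: this step lies over the upper end of that span. The barrier at B3LYP-D3(BJ)/def2-SVP with the class's median added came within 1.5 kcal/mol of the barrier at B3LYP-D3(BJ)/def2-TZVP in eight of ten or more of these steps: allow for as much on a next step of the class. For this step the sum is 8.6 kcal/mol and the barrier at B3LYP-D3(BJ)/def2-TZVP 11.2 kcal/mol: 2.6 kcal/mol apart, outside the allowance.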